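My notes quote several barriers for one saddle point, so which of them is the barrier?

Let us take it from the bonds that have to change in this step, `C1CCC([C:8]2([C:3](=[O:7])[N-:1][Br:6])CC2)C1>>C1CCC([C:8]2([N:1]=[C:3]=[O:7])CC2)C1.[Br-:6]`: C8-N1 forms, while C8-C3 and N1-Br6 break. Read the two ends slowly. In the reactant, C3 is bonded to O7, N1 and C8, and N1 carries both the negative charge and the bromine. In the product, N1 is bonded to C8 and C3, C3-N1 rises to a double bond, and bromide stands apart with the negative charge. The reactant also holds a three-membered ring and a five-membered ring, and both are still there in the product.

The step drawn here, read from left to right, is a Hofmann rearrangement of an N-haloamide anion to an isocyanate and a halide ion.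

Now for your question, which really comes in three parts. How high is the saddle point between these two ends? From which point is that height counted? And how far does the number move when the level of theory changes on the same geometries?

We need a convention before any energy. What follows is electronic energy at ωB97M-V/def2-TZVP on geometries from B3LYP-D3(BJ)/ma-def2-SVP (with p functions on hydrogen) in a conductor-like polarizable continuum model of water, with each barrier counted from the reactant at its lowest located minimum, wherever nothing else is named; the geometries were optimised in that medium too. The step then has a 17.7 kcal/mol barrier above the reactant at its lowest located minimum, in electronic energy at ωB97M-V/def2-TZVP//B3LYP-D3(BJ)/ma-def2-SVP (with p functions on hydrogen) in a conductor-like polarizable continuum model of water.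

The path also begins at a minimum of its own, and that gives a second starting point. The same saddle point has a 17.2 kcal/mol barrier above the minimum at the reactant end of the path, in electronic energy at ωB97M-V/def2-TZVP//B3LYP-D3(BJ)/ma-def2-SVP (with p functions on hydrogen) in a conductor-like polarizable continuum model of water.

Next, keep the structures and change the level of theory. On the geometries optimised at B3LYP-D3(BJ)/ma-def2-SVP (with p functions on hydrogen), the saddle point's and those of the minima on both sides, the barrier in electronic energy above the reactant at its lowest located minimum in a conductor-like polarizable continuum model of water comes to 14.4 kcal/mol at B3LYP-D3(BJ)/ma-def2-SVP (with p functions on hydrogen), 17.6 kcal/mol at M06-2X/def2-TZVP, 16.3 kcal/mol at PBE0-D3(BJ)/def2-TZVP and 17.7 kcal/mol at ωB97M-V/def2-TZVP.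

All of these numbers belong to one and the same saddle point, and each is a barrier with its own starting point and level.

Where does the step lead? The path has a reaction energy of -46.8 kcal/mol between the minima at the two ends of the path, in electronic energy at B3LYP-D3(BJ)/ma-def2-SVP (with p functions on hydrogen) in a conductor-like polarizable continuum model of water. It also has a reaction energy of -43.4 kcal/mol between the minima at the two ends of the path, in electronic energy at ωB97M-V/def2-TZVP//B3LYP-D3(BJ)/ma-def2-SVP (with p functions on hydrogen) in a conductor-like polarizable continuum model of water.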